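`C=CC[N+:7](=[CH2:6])[O-:2].N#C/[CH:1]=[CH:3]\C#N>>C=CC[N:7]1[CH2:6][C@H:1](C#N)[C@H:3](C#N)[O:2]1`

`C1CC1[N+:7](=[CH2:6])[O-:2].N#C/[CH:1]=[CH:3]\C#N>>N#C[C@H:1]1[CH2:6][N:7](C2CC2)[O:2][C@H:3]1C#N`

Read from left to right, both reactions drawn here are of one class: each is a 1,3-dipolar cycloaddition of a nitrone to an alkene.

The single change between the two structures is the group on N7: an allyl group in the allyl member, joined through its methylene end, and a cyclopropyl group in the cyclopropyl member, joined through one ring carbon. All else in the drawings is common to both. Each nitrone has a formally positive N7, bonded to the formally negative O2 and doubly bonded to the methylene carbon C6. The partner in both reactions is one alkene, whose double bond joins C1 and C3; each of these carbons bears one cyano group and one hydrogen, and the two cyano groups stand on the same side of the double bond. Two bonds form: C6-C1 and O2-C3. No bond breaks: C6-N7 drops to a single bond, and C1-C3 drops to a single bond. The changed group stands on N7, which receives neither new bond; N7 is directly bonded to C6 and O2, the two nitrone atoms that do. The double bond of the allyl group and the three-membered ring of the cyclopropyl group stand unchanged in the products. Each product is a neutral molecule with a five-membered ring of N7, C6, C1, C3 and O2, with cyano groups on the adjacent carbons C1 and C3 and the varied group on N7.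

A barrier means, for both members, the height above the separated molecules; both levels use one set of geometries, optimised at B3LYP-D3(BJ)/def2-SVP; a gap is called only where it is larger than 1.0 kcal/mol; the kind of energy and the medium stay the same throughout: electronic energy, in the gas phase.

The allyl member's barrier stands at 3.5 kcal/mol and the cyclopropyl member's at 7.1 kcal/mol at M06-2X/def2-TZVP: the allyl member has the lower barrier, by 3.6 kcal/mol.

At ωB97M-V/def2-TZVP one finds a barrier of 3.1 kcal/mol for the allyl member and of 6.3 kcal/mol for the cyclopropyl member; the gap is 3.2 kcal/mol, and the lower barrier is the allyl member's.

With the change of level the allyl member's barrier moves by -0.4 kcal/mol and the cyclopropyl member's by -0.8 kcal/mol; with its sign, as the cyclopropyl member's barrier less the allyl member's, the gap reads +3.6 kcal/mol and then +3.2 kcal/mol: a move of 0.4 kcal/mol.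

Across 268 counted pairs of 330 reactions in this class, a barrier's move has a median size of 0.7 kcal/mol, a gap's move one of 0.2 kcal/mol, and eight of ten gaps move by no more than 0.5 kcal/mol; counted over the 170 pairs whose gap is called at M06-2X/def2-TZVP: the same order at ωB97M-V/def2-TZVP in 159, the other order in none, too close to call in 11; this pair is among those counted.

Where a further pair of the class comes in, the gap at ωB97M-V/def2-TZVP is usually found within 0.5 kcal/mol of the gap at M06-2X/def2-TZVP; against a gap's 0.2 kcal/mol, a barrier's own median move is 0.7 kcal/mol: twice as much or more; these numbers leave aside how near either level comes to the truth.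

For this pair the gap's move is 0.4 kcal/mol: within the 0.5 kcal/mol that covers eight cases of ten; and the order stands: the lower barrier is the allyl member's at M06-2X/def2-TZVP and at ωB97M-V/def2-TZVP.

How often such an estimate holds was counted on some computed cases of the class; for further cases it may hold less often.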